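I read the drawing and begin with what surrounds the reacting atoms: `c12c(CCC1)ccc(c2)Nc1nc([c:7]c(OC[CH:8]=[CH2:2])n1)N>>[C@@H:8]1([CH2:2])COc2[c:7]1c(nc(Nc1ccc3CCCc3c1)n2)N`. C7 is a ring carbon. It bears the radical and no hydrogen. One ring neighbour of C7 carries the amino group. The other ring neighbour carries an oxygen, and from that oxygen a methylene group runs to C8. C8 is the inner carbon of the alkene, and C2 is its terminal methylene. The ring carbon between the two ring nitrogens carries a nitrogen-linked fused bicycle.

This is a five-membered ring closure by an aryl radical on an allyl group.

Now I commit to the bond changes. C8-C7 forms. C2-C8 becomes single. No bond breaks. In the product, C2 is a methylene end bearing the radical, and C8 is a stereocentre, drawn as one configuration. Two questions are open. How close are C8 and C7 in the transition structure? What length does the alkene bond have there?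

I take the new bond. It shows a C8-C7 separation of 2.31 Å in the transition structure, and C8-C7 at 1.51 Å at the end of the path. I turn to the alkene bond. I get C2-C8 at 1.32 Å at the start of the path, C2-C8 at 1.35 Å at the saddle and C2-C8 at 1.48 Å at the product end of the path.

That leaves the energies. How large is the barrier? Where does the step finish? I need the terms for both answers.

A neural network potential named OrbMol v2 produced both energies and geometries. I fix the convention: counting starts at the minimum on the reactant side, with gas-phase electronic energy.

I take the height of the step. It has a 2.2 kcal/mol barrier. I take the finish. Here I find a -36.1 kcal/mol reaction energy, between the minima at either end. The path was followed from one starting conformer. The potential mimics ωB97M-V/def2-TZVPD.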